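I begin with the bonds, and I put the step in front of me: `[CuH:3]<-1<-2(<-[P](C(C)C)(C(C)C)CC[P]1(C(C)C)C(C)C)<-[CH2:1]=[CH:2]2CN(c1occ(n1)C)C(=O)CCC>>[Cu:3]<-1(<-[P](C(C)C)(C(C)C)CC[P]1(C(C)C)C(C)C)[CH2:1][CH2:2]CN(c1nc(co1)C)C(CCC)=O`. As the drawing has it, C2-H3 forms while Cu3-H3 and Cu3-C2 break. An arrow marks a ligand atom that lends electrons to the metal, and arrows from neighbouring carbons stand for one side-on hold. In kind, the step is an insertion of an alkene into a copper-hydrogen bond that leaves copper on the end carbon. What sits on the metal? In the starting complex Cu3 carries bis(diisopropylphosphino)ethane. I see a ring that runs through Cu3 and both phosphorus atoms. I also find H3 bonded to Cu3, and the alkene C1-C2 held on the same copper. C1 is a terminal methylene carbon. C2 carries one hydrogen and a methylene group, and that group leads to an amide nitrogen. The nitrogen bears a butanoyl group and an aromatic ring that holds oxygen and nitrogen. A methyl group sits on that ring. This is a single step of the cycle, from a complex taken as formed. I want my footing before I read any figure. Both energies and geometries rest on a neural network potential, OrbMol v2; the potential was trained to reproduce ωB97M-V/def2-TZVPD, and a small network, taught at that level on copper hydride insertions that leave copper on the inner carbon and on like steps at other metals, but on none that leave copper on the end carbon, corrected both geometries and energies. Now I ask what the drawing leaves open. Which carbon takes the hydrogen? The drawing fixed the direction of addition, the calculation did not find it, and the direction with Cu3 on C2 is not covered here. Does another group of the molecule react instead? No other reactive group of the molecule was tested. Which spin state do I take? All three points were computed with paired spins, as a singlet. Next I walk through the shape. How do the bonds on Cu3 look as the step begins to move? Cu3-H3 runs from 1.59 Å in the starting form to 1.60 Å at the top of the barrier. Cu3-C2 goes from 2.14 Å in the starting form to 2.08 Å at the top of the barrier. What happens to the alkene? C2-C1 is 1.37 Å in the starting form and 1.43 Å at the top of the barrier. How does H3 meet C2? At the top of the barrier C2-H3 reads 1.64 Å. Where does the step end? In the final form I draw a copper alkyl, with C1-C2 as a single bond. Bond lengths at the end are not given, as too few were checked. How much energy does the step take? I turn to the last part of my walk. Barriers are counted from the starting minimum, as gas-phase electronic energy. The path makes a climb of 8.3 kcal/mol to the saddle point. The path was followed from a single initial conformer. The second minimum sits 16.8 kcal/mol below the first. I also note a barrier that comes to 25.1 kcal/mol for the way back. Zero-point energy is missing from the electronic energies, while a hydrogen moves in this step.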